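`C[C:7](c1c(F)c(F)c(F)c(F)c1F)=[CH2:6].C[C:8](=[O:1])[O:10][OH:9]>>C[C@:7]1(c2c(F)c(F)c(F)c(F)c2F)[CH2:6][O:9]1.C[C:8]([OH:1])=[O:10]`

`C[C:7](c1ccc(Cl)cc1)=[CH2:6].C[C:8](=[O:1])[O:10][OH:9]>>C[C@:7]1(c2ccc(Cl)cc2)[CH2:6][O:9]1.C[C:8]([OH:1])=[O:10]`

As drawn, from left to right, either reaction is an epoxidation of an alkene by a peracid (the Prilezhaev reaction).

The single change between the two structures is the aryl group on C7: the pentafluorophenyl member carries a benzene ring with fluorine on each of its five free ring carbons, and the 4-chlorophenyl member carries a benzene ring with one chlorine, on the ring carbon opposite the attachment to C7, and hydrogen on the other four. That group sits directly on an atom that gains a bond, and none of its own bonds changes in the drawing. The rest of the drawing is common to both reactions. The alkene has a double bond between C6, a methylene end, and C7, which also bears a methyl group. The oxidant is peracetic acid: C8 bears a methyl group, the carbonyl oxygen O1 and the oxygen O10, which is joined to O9, and O9 carries H9. In both reactions, C6-O9 and C7-O9 form, O9-O10 and O9-H9 break, and H9-O1 forms. C6-C7 drops to a single bond, C8-O1 drops to a single bond, and O10-C8 rises to a double bond. The products are an epoxide and acetic acid. The epoxide has a three-membered ring of two carbons and one oxygen, and one ring carbon bears both the methyl group and the aryl group. In the acetic acid, O1 carries the former H9 and O10 is the carbonyl oxygen.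

Two barriers that lie 1.0 kcal/mol or less apart count as too close to call; both members' barriers are counted from the separated molecules; the energies at both levels rest on the geometries optimised at B3LYP-D3(BJ)/def2-SVP; the numbers compared are electronic energies in the gas phase.

At B3LYP-D3(BJ)/def2-SVP the calculation gives 12.5 kcal/mol for the pentafluorophenyl member and 10.3 kcal/mol for the 4-chlorophenyl member; the 4-chlorophenyl member's is the lower by 2.2 kcal/mol.

The pentafluorophenyl member's barrier stands at 14.4 kcal/mol and the 4-chlorophenyl member's at 11.5 kcal/mol at B3LYP-D3(BJ)/def2-TZVP; the 4-chlorophenyl member's is the lower by 2.9 kcal/mol.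

The pentafluorophenyl member's barrier moves by +1.9 kcal/mol from B3LYP-D3(BJ)/def2-SVP to B3LYP-D3(BJ)/def2-TZVP, the 4-chlorophenyl member's by +1.2 kcal/mol; with its sign, as the 4-chlorophenyl member's barrier less the pentafluorophenyl member's, the gap reads -2.2 kcal/mol and then -2.9 kcal/mol: a move of 0.7 kcal/mol.

With 551 pairs of 404 reactions of this class counted, 1.8 kcal/mol is the median size of a barrier's move and 0.5 kcal/mol that of a gap's; eight of ten gaps move by 1.0 kcal/mol or less; among the 390 pairs with a called gap at B3LYP-D3(BJ)/def2-SVP the order is the same at B3LYP-D3(BJ)/def2-TZVP for 355, the other way round for none and too close to call for 35; the count takes in this pair too.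

Should a further pair of this class come up, the gap at B3LYP-D3(BJ)/def2-TZVP is usually found within 1.0 kcal/mol of the gap at B3LYP-D3(BJ)/def2-SVP; a barrier by itself moves by 1.8 kcal/mol in the median, at least twice as far as a gap (0.5 kcal/mol); what is counted is what the change of level does to a pair's gap, not the error of either level.

This pair's gap moves by 0.7 kcal/mol, within the allowance of 1.0 kcal/mol; the order of the two holds, with the 4-chlorophenyl member the lower at B3LYP-D3(BJ)/def2-SVP as at B3LYP-D3(BJ)/def2-TZVP.

How often such an estimate holds was counted on some computed cases of the class; for further cases it may hold less often.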